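`CC(C)[C@@H:6](C(=O)N(C)C)[C:1](=O)[N:9]=[N+:8]=[N-:2]`

The bonds to find are C6-N9, C6-C1 and N9-N8, and all three can be read off the reaction as drawn: `CC(C)[C@@H:6](C(=O)N(C)C)[C:1](=O)[N:9]=[N+:8]=[N-:2]>>CC(C)[C@@H:6](C(=O)N(C)C)[N:9]=[C:1]=O.[N:8]#[N:2]`. The step drawn here, read from left to right, is a Curtius rearrangement.

The left side is one molecule, an acyl azide. C1 is its carbonyl carbon, bonded to C6 and to the azide chain through N9, with N8 in the middle of that chain and N2 at its end. The azide chain carries a formal plus on N8 and a formal minus on N2. C6 is a stereocentre and also carries a hydrogen, an isopropyl group and a dimethylamide group. The right side is two molecules, an isocyanate and dinitrogen. C6-N9 is new on the product side, and the isocyanate group hangs on C6 through that nitrogen. C6-C1 is gone, with C6 passing from C1 to N9. N9-N8 is gone as well. C1-N9 rises to a double bond, and C1 carries its oxygen as a second double bond. N8 and N2 make up the dinitrogen, a neutral molecule with a triple bond between those two atoms.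

By reaction energy is meant the difference between the separate, relaxed molecules of the two sides; all energies are electronic energies in the gas phase; both levels are run on one set of geometries, from B3LYP-D3(BJ)/def2-SVP. From B3LYP/def2-SVP to B3LYP-D3(BJ)/def2-SVP this step's reaction energy goes from -48.6 kcal/mol to -45.6 kcal/mol: the reaction energy shifts by +3.0 kcal/mol. Over 224 counted steps of this class, the same change of level shifts the reaction energy by +3.2 kcal/mol in the median, by +2.4 kcal/mol to +3.8 kcal/mol in eight of ten; this step, one of those counted, lies inside that span. Given a further step of the class, the class's rule gives that step's reaction energy at B3LYP-D3(BJ)/def2-SVP as the one at B3LYP/def2-SVP plus 3.2 kcal/mol, allowing 0.8 kcal/mol, that span's farthest reach from its median; that margin is on the change of level alone. Worked on this step, -48.6 kcal/mol plus 3.2 kcal/mol makes -45.4 kcal/mol, against -45.6 kcal/mol at B3LYP-D3(BJ)/def2-SVP; the two values lie 0.2 kcal/mol apart, inside the margin. With the geometries unchanged, a better level, ωB97M-V/def2-TZVP, gives this step a reaction energy of -55.2 kcal/mol.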